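In `C1COC([C:6](=[O:1])[SiH3:3])O1>>C1COC([C:6][O:1][SiH3:3])O1` one bond has to be made, Si3-O1, and one has to be broken, Si3-C6. The step drawn here, read from left to right, is a 1,2-shift of silicon from carbon to oxygen in an acylsilane. The step involves one molecule and no second partner, and both sides hold the same atoms. The reactant, `[O:1]=[C:6]([SiH3:3])C1OCCO1`, carries no formal charge on any atom. Its carbonyl carbon is C6, joined to O1 by a double bond. C6 has three neighbours: O1, Si3 and one carbon of a five-membered ring. That ring holds three carbons and two oxygens. The ring carbon that bears C6 stands between the two ring oxygens and carries one hydrogen, and the other two ring carbons are methylene groups that link the oxygens on the far side of the ring. Si3 carries three hydrogens and its single bond to C6. O1 has C6 as its one neighbour. The bond from C6 to the ring carbon stands on both sides of the arrow, and no ring bond changes. In the product, `[SiH3:3][O:1][C:6]C1OCCO1`, the new bond is Si3-O1, and C6-O1 drops to a single bond. O1 now bears C6 and Si3, each by a single bond, and Si3 still carries its three hydrogens. C6 now bears two atoms, O1 and the ring carbon, and no hydrogen: it is drawn as a neutral carbene centre. Both barriers are electronic energies in the gas phase, counted from the reactant at its lowest located minimum, on geometries from B3LYP-D3(BJ)/def2-SVP. At B3LYP-D3(BJ)/def2-SVP this step's barrier is 40.3 kcal/mol, at B3LYP-D3(BJ)/def2-TZVP 36.1 kcal/mol: a move by -4.2 kcal/mol. Of its class 81 steps are computed alike: for them that move has a median of -3.6 kcal/mol, and eight of ten lie between -4.1 kcal/mol and -3.2 kcal/mol: this step lies under the lower end of that span. What to allow for on a next step of this class computed alike: 0.5 kcal/mol around the barrier at B3LYP-D3(BJ)/def2-SVP with the class's median added, as in eight of ten or more of these steps. On this step itself 40.3 kcal/mol with the median added gives 36.7 kcal/mol, 0.6 kcal/mol from the 36.1 kcal/mol at B3LYP-D3(BJ)/def2-TZVP: outside that allowance; without the median added the miss is 4.2 kcal/mol; this step is one of the 81 steps counted.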